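`Clc1ccc([C:9]([CH:6]=[C:1]=[O:8])=[O:3])cc1.C[C:5]#[CH:2]`

Notes to self on this step. On the ketene side, C9 carries the carbonyl oxygen O3 and a phenyl ring with chlorine para to C9. C9 is joined to C6, which bears one hydrogen, and C6 is double-bonded to the ketene carbon C1, with O8 on the far end. On the alkyne side, C5 carries the methyl group and C2 carries the terminal hydrogen.

The reaction as drawn: `Clc1ccc([C:9]([CH:6]=[C:1]=[O:8])=[O:3])cc1.C[C:5]#[CH:2]>>C[c:5]1[o:3][c:9](-c2ccc(Cl)cc2)[cH:6][c:1](=[O:8])[cH:2]1`

As drawn, from left to right, this step is a [4+2] cycloaddition of an alpha-oxoketene with an alkyne to a 4H-pyran-4-one.

Two bonds form: O3-C5 closes onto the methyl-bearing carbon and C1-C2 forms at the terminal carbon. The drawn product holds a six-membered ring with one ring oxygen. From the drawing, O3-C9 drops to a single bond, C6-C1 drops to a single bond, C2-C5 drops to a double bond and C9-C6 rises to a double bond.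

How hard should this be? The forecaster reasoned that the alkyne would be a sluggish partner because its pi bond was short and its terminal hydrogen had to bend back. It expected the ketene partner to face an intrinsic cost against a simple hydrocarbon pi system. In the forecaster's view the alkyne carried no strong donor to ease that cost.

For the overall energy, it reasoned that two pi bonds of the ketene and one pi bond of the alkyne would be traded for two new sigma bonds plus a conjugated ring. The forecaster expected that trade to run strongly downhill.

Now the calculation. Convention for these notes: what follows is electronic energy at ωB97M-V/def2-TZVP on geometries from B3LYP-D3(BJ)/def2-SVP in the gas phase wherever nothing else is named, with each barrier counted from the separated molecules.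

The calculation finds a barrier in electronic energy above the separated molecules at ωB97M-V/def2-TZVP//B3LYP-D3(BJ)/def2-SVP in the gas phase that comes to 19.7 kcal/mol. On the height of the saddle point, the blind forecast of 27.0 kcal/mol for the barrier in electronic energy above the separated molecules at ωB97M-V/def2-TZVP//B3LYP-D3(BJ)/def2-SVP in the gas phase came out 7.3 kcal/mol too high.

Next, walk through the kinds of energy for this same saddle point. Next in line is a barrier in electronic energy with zero-point energy above the separated molecules at ωB97M-V/def2-TZVP//B3LYP-D3(BJ)/def2-SVP in the gas phase that comes to 20.6 kcal/mol. Then comes a barrier in enthalpy above the separated molecules at ωB97M-V/def2-TZVP//B3LYP-D3(BJ)/def2-SVP in the gas phase that comes to 20.0 kcal/mol.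

The free energy of activation is the free-energy gap between the saddle point and the starting molecules, the quantity that a rate constant depends on.

Here we get a barrier in free energy (harmonic, 1 atm) above the separated molecules at ωB97M-V/def2-TZVP//B3LYP-D3(BJ)/def2-SVP in the gas phase that comes to 32.1 kcal/mol. Going from electronic energy to free energy (harmonic, 1 atm) at B3LYP-D3(BJ)/def2-SVP in the gas phase raises the barrier, counted from the separated molecules, by 12.4 kcal/mol.

Two choices remain: the treatment of low modes and the standard state. Taking them one at a time, the first gives a barrier in free energy (low modes after Grimme, 1 atm) above the separated molecules at ωB97M-V/def2-TZVP//B3LYP-D3(BJ)/def2-SVP in the gas phase that comes to 32.6 kcal/mol. The second gives a barrier in free energy (harmonic, 1 M) above the separated molecules at ωB97M-V/def2-TZVP//B3LYP-D3(BJ)/def2-SVP in the gas phase that comes to 30.2 kcal/mol. With both in place we have a barrier in free energy (low modes after Grimme, 1 M) above the separated molecules at ωB97M-V/def2-TZVP//B3LYP-D3(BJ)/def2-SVP in the gas phase that comes to 30.7 kcal/mol.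

Last question: where does the step lead? The calculation arrives at a -57.3 kcal/mol reaction energy in electronic energy between the separate, relaxed molecules of the two sides at ωB97M-V/def2-TZVP//B3LYP-D3(BJ)/def2-SVP in the gas phase. The blind forecast of -58.0 kcal/mol for the reaction energy in electronic energy between the separate, relaxed molecules of the two sides at ωB97M-V/def2-TZVP//B3LYP-D3(BJ)/def2-SVP in the gas phase came out 0.7 kcal/mol too low, which counts as a hit. The optimised path has a -53.5 kcal/mol reaction energy in electronic energy between the minima at the two ends of the path at ωB97M-V/def2-TZVP//B3LYP-D3(BJ)/def2-SVP in the gas phase. Beside it stands a -58.0 kcal/mol reaction energy in electronic energy between the minima at the two ends of the path at B3LYP-D3(BJ)/def2-SVP in the gas phase.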